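Note to self on this step: `C[CH:6](C(N)(N)[C:2](O)=[O:3])[CH2:7][OH:1]>>C[CH:6]1C(N)(N)[C:2]1(O)[OH:3].[O:1]=[CH2:7]`.

The forecaster thought at once of a concerted cyclic fragmentation. It pictured H1 passing from O1 to O3 in the same motion that opens C6-C7 and closes C6-C2.

Worth reading the drawing slowly. C6 bears a methyl group, the diamino carbon and C7, and C7 carries the hydroxyl group with O1 and H1. C2 is the acid carbon, attached to the diamino carbon, with a hydroxyl group and the carbonyl oxygen O3. C6 and C2 start two bonds apart through the diamino carbon, so a bond between them closes a three-membered ring. C7 leaves with O1 as formaldehyde, and C7-O1 rises to a double bond. C2-O3 drops to a single bond, and C2 ends up with two hydroxyl groups. The reacting atoms H1, O1, C7, C6, C2 and O3 form a ring of six at the transition state.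

Now the forecaster's road to a barrier. It reasoned that the transition state would have to pay for a small ring closing and for a poorly aligned carbon-carbon bond forming across the diamino carbon. It also reasoned that the carbonyl carbon would have to turn tetrahedral in the same motion. The forecaster thought the two amino groups would ease that cost somewhat. It judged that the well-placed hydroxyl hydrogen would help as well, but that neither effect would offset the cost. The barrier should then stand clear above those of ordinary pericyclic hydrogen transfers.

The forecaster reasoned that a small ring plus free formaldehyde would leave the products uphill of the reactant, and it concluded that the transition state should be late. It guessed one and the same distance for the two carbon-carbon bonds at the transition state. C6-C7 should be stretched there, and C6-C2 should be well on its way.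

Now the calculation, energies to begin with. Barriers are counted from the minimum at the reactant end of the path; unless something else is named they are given in electronic energy, in the gas phase, at ωB97M-V/def2-TZVP//B3LYP-D3(BJ)/def2-SVP. For this step the calculation has a barrier in electronic energy above the minimum at the reactant end of the path at ωB97M-V/def2-TZVP//B3LYP-D3(BJ)/def2-SVP in the gas phase that comes to 75.4 kcal/mol. The blind forecast of 58.0 kcal/mol for the barrier in electronic energy above the minimum at the reactant end of the path at ωB97M-V/def2-TZVP//B3LYP-D3(BJ)/def2-SVP in the gas phase was 17.4 kcal/mol too low. For the whole step there is a reaction energy in electronic energy between the minima at the two ends of the path at ωB97M-V/def2-TZVP//B3LYP-D3(BJ)/def2-SVP in the gas phase that comes to 48.3 kcal/mol. Between those two ends, the path has a single stage.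

On to the geometry. The optimised transition state has a single imaginary frequency of 561i cm-1. On the ring-closing side the path has a C6-C2 distance of 1.51 Å at the product end of the path and a C6-C2 distance of 1.90 Å at the transition state. For the new ring bond, the forecast of 2.05 Å for C6-C2 was 0.15 Å too long, which counts as a hit. On the fragmenting side it has a C6-C7 distance of 1.54 Å at the reactant end of the path and a C6-C7 distance of 2.21 Å at the transition state. The forecast of 2.05 Å for C6-C7 was 0.16 Å too short.

The hydrogen comes next. O1 gives it up with an O1-H1 distance of 0.97 Å at the reactant end of the path and an O1-H1 distance of 1.38 Å at the transition state. O3 takes it up with an O3-H1 distance of 1.07 Å and an O3-H1 distance of 0.98 Å at the product end of the path. Of the stretching of the four forming and breaking bonds in the imaginary mode, O1-H1 makes up 55%, and of the stretching of the four forming and breaking bonds in the imaginary mode, C6-C2 makes up 15%.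

Then the electrons. The charges are IAO charges and the bond orders are of Wiberg's kind, in the IAO basis, at B3LYP-D3(BJ)/def2-SVP. The formaldehyde carbon shows a charge of -0.03 e on C7 at the reactant end of the path and then a charge of 0.08 e on C7 at the transition state. The departing oxygen shows a charge of -0.56 e on O1 at the reactant end of the path and then a charge of -0.49 e on O1 at the transition state. The two carbon-oxygen bonds in play come out with C7-O1 with a bond order of 1.50 and C2-O3 with a bond order of 1.22. The two new bonds have C6-C2 with a bond order of 0.47 and O3-H1 with a bond order of 0.58. The bond order of C6-C7 at the transition state, 0.37, is larger than that of O1-H1, 0.28.

Last, how far each bond has come. C6-C2 stands at 50% of its change in bond order at the transition state, and O3-H1 stands at 71% of its change in bond order. C6-C7 stands at 63% of its change in bond order, and O1-H1 stands at 72% of its change in bond order. The four forming and breaking bonds have made 64% of their change in bond order on average. As for the look of the saddle point, the blind forecast that the transition state would be late holds: this is a late transition state.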